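What does replacing the methyl group on the alkyne with an ethoxy group do to the barrier of this azide cycloaddition?

Let us start with the drawings and see what sits where, before any energy comes in. The methyl member is `Fc1ccc([N:7]=[N+:4]=[N-:9])cc1.C[C:6]#[CH:1]>>C[c:6]1[n:9][n:4][n:7](-c2ccc(F)cc2)[cH:1]1`, and the ethoxy member is `Fc1ccc([N:7]=[N+:4]=[N-:9])cc1.CCO[C:6]#[CH:1]>>CCO[c:6]1[n:9][n:4][n:7](-c2ccc(F)cc2)[cH:1]1`. Both begin from the same azide, `Fc1ccc([N:7]=[N+:4]=[N-:9])cc1`. In that azide N7 carries the fluorinated aryl ring, N4 is the middle nitrogen and N9 is the terminal one. In each alkyne C1 is the end of the triple bond and carries hydrogen, while C6 is the other end and carries the group that varies. Two bonds form in each reaction: N7-C1 and N9-C6. The azide closes across the triple bond and a new ring results, with the varied group on C6 beside N9. In the methyl member C6 is bonded to the carbon of the methyl group, and in the ethoxy member it is bonded to the oxygen of the ethoxy group. The change sits directly on an atom that gains a bond.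

What would one expect from the structures alone? The forecaster reasoned that a methyl group would be a weak donor and would change little about the triple bond. The forecaster reasoned that the ethoxy group would be a much stronger donor, with its oxygen lone pair conjugating into the triple bond. It reasoned that this would raise the filled frontier orbital of the alkyne, polarize the triple bond and lower the cycloaddition barrier. The forecaster judged that joining C6 to N9 would be a mismatch with that polarization, which would cost part of the activation. The forecaster concluded that the ethoxy member would have the lower barrier, with the gain tempered by that mismatch.

Unless something else is named, an energy here is an electronic energy at ωB97M-V/def2-TZVP on geometries from B3LYP-D3(BJ)/def2-SVP in the gas phase and a barrier is counted from the separated molecules. The blind forecast that the ethoxy member would have the lower barrier does not hold: the barrier in electronic energy above the separated molecules at ωB97M-V/def2-TZVP//B3LYP-D3(BJ)/def2-SVP in the gas phase for the ethoxy member, 22.6 kcal/mol, is higher than that for the methyl member, 20.9 kcal/mol. Concerning the size of the gap, the blind forecast of 2.0 kcal/mol for the gap by which the ethoxy member would lie below the other, both barriers taken in electronic energy above the separated molecules at ωB97M-V/def2-TZVP//B3LYP-D3(BJ)/def2-SVP in the gas phase, came out 3.7 kcal/mol too large. Going from methyl to ethoxy on C6, the barrier in electronic energy above the separated molecules at ωB97M-V/def2-TZVP//B3LYP-D3(BJ)/def2-SVP in the gas phase of the ethoxy member lies 1.7 kcal/mol above that of the methyl member.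

Now to the transition states, one bond at a time. The varied group stands on C6. The bond to ask about next is N9-C6, and then N7-C1, at the opposite end of the alkyne. How far has each come in each member? The bond orders are of Wiberg's kind, in the IAO basis, at B3LYP-D3(BJ)/def2-SVP. At the transition state of the methyl member, N9-C6 and N7-C1 are about equally far along. N7-C1 and N9-C6 are about equally far along at the transition state of the ethoxy member.

Now both members side by side, for both forming bonds at once. The two members are about the same in the mean share of their change in bond order that the two forming bonds have made, the share of its change in bond order that N7-C1 has made, the share of its change in bond order that N9-C6 has made and the synchronicity, all at the transition state. And where on the path does the saddle point stand? The transition state is early in both members.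

Where does the step end? Both reactions end in the ring drawn above, with N7-C1 and N9-C6 in place. The reaction energy in electronic energy between the separate, relaxed molecules of the two sides at ωB97M-V/def2-TZVP//B3LYP-D3(BJ)/def2-SVP in the gas phase for the methyl member, -71.1 kcal/mol, is higher than that for the ethoxy member, -79.4 kcal/mol.

One further pair of barriers is worth setting beside the gap you have already seen. The barrier in electronic energy above the separated molecules at B3LYP-D3(BJ)/def2-SVP in the gas phase for the methyl member, 15.2 kcal/mol, and that for the ethoxy member, 15.6 kcal/mol, are about the same.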